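In the reaction as drawn, `ClC(Cl)(Cl)[C:3]([O:4][C@H:2](c1ccccc1)[CH:5]=[CH2:7])=[NH:6]>>ClC(Cl)(Cl)[C:3](=[O:4])[NH:6][CH2:7]/[CH:5]=[CH:2]\c1ccccc1`, a phenyl ring sits on C2 and a trichloromethyl group on C3, and in the product these two groups flank the reacting atoms at opposite ends of the chain. As drawn, from left to right, this step is a [3,3]-sigmatropic rearrangement of an allylic imidate to an amide (the Overman type).

The reactant, `[CH2:7]=[CH:5][C@H:2]([O:4][C:3](=[NH:6])C(Cl)(Cl)Cl)c1ccccc1`, is a trichloroacetimidate. Its C3 has a double bond to N6, which bears one hydrogen, and a single bond to O4. O4 is joined to C2, drawn as a stereocentre of one configuration, whose remaining substituents are the phenyl ring, a hydrogen and the vinyl carbon C5. C5 has a double bond to the terminal carbon C7.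

The product, `[O:4]=[C:3]([NH:6][CH2:7]/[CH:5]=[CH:2]\c1ccccc1)C(Cl)(Cl)Cl`, is a trichloroacetamide, in which O4 is the carbonyl oxygen on C3 and N6 is the amide nitrogen. N6 bears one hydrogen and the methylene carbon C7. On the product side, the new bond is N6-C7, which joins the imine nitrogen of the reactant to the terminal carbon of its vinyl group. The bond that is gone is O4-C2, the link between the imidate oxygen and the stereocentre.

Within the imidate unit, C3-O4 rises to a double bond and N6-C3 drops to a single bond. Within the allyl unit, C5-C7 drops to a single bond and C2-C5 rises to a double bond. C2 is an alkene carbon in the product, which is drawn with no stereocentre; the phenyl ring and C7 stand cis across C2-C5.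

The geometries come from B3LYP-D3(BJ)/def2-SVP and stay the same at both levels; electronic energies in the gas phase are used throughout; each reaction energy is taken between the reactant and the product, each at its lowest located minimum. This step's reaction energy is -23.1 kcal/mol at B3LYP-D3(BJ)/def2-SVP and -18.6 kcal/mol at ωB97M-V/def2-TZVP: a shift of +4.5 kcal/mol. Among the 279 steps counted for this class, shifts run from +0.6 kcal/mol to +4.7 kcal/mol in eight cases of ten, with a median of +2.6 kcal/mol; this step, one of those counted, lies inside that span. For a further step in this class, the estimate of the reaction energy at ωB97M-V/def2-TZVP is the value at B3LYP-D3(BJ)/def2-SVP plus 2.6 kcal/mol, usually to within 2.1 kcal/mol, as far as that span reaches from the median; the margin is on the shift between the two levels alone, not on how accurate either level is. Applied to this step, the rule turns -23.1 kcal/mol into -20.5 kcal/mol (plus 2.6 kcal/mol), where ωB97M-V/def2-TZVP gives -18.6 kcal/mol, a gap of 1.9 kcal/mol, inside the margin.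

How often such an estimate holds was counted on some computed cases of the class; for further cases it may hold less often.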